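`CC(=O)c1ccc([C@H:1]2[CH:8]=[CH:2][CH2:5][O:7][S@:9]2=O)cc1>>CC(=O)c1ccc(/[CH:1]=[CH:8]/[CH:2]=[CH2:5])cc1.O=[S:9]=[O:7]`

`O=[S@:9]1[O:7][CH2:5][CH:2]=[CH:8][C@H:1]1C1CCCC1>>O=[S:9]=[O:7].C1CCC(/[CH:1]=[CH:8]/[CH:2]=[CH2:5])C1`

Read from left to right, both reactions drawn here are of one class: each is a retro-hetero-Diels-Alder loss of sulfur dioxide from a sultine to a diene.

The single change: the group on C1 is 4-acetylphenyl in the 4-acetylphenyl member and cyclopentyl in the cyclopentyl member. The rest of the drawing is identical. Each reactant is a sultine, a six-membered ring running C1, C8, C2, C5, O7, S9. S9 carries the ring oxygen O7 and a second oxygen, double-bonded and outside the ring. C1 is bonded to S9 and C8 and carries a hydrogen plus the varied group. C8 and C2 share the ring's double bond, and C5 is a methylene between C2 and O7. C1 and S9 are both drawn as stereocentres.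

Same bond changes in both members. C1-S9 breaks and C5-O7 breaks, and no new bond joins two atoms that were apart. C8-C2 drops to a single bond, while C1-C8, C2-C5 and O7-S9 each rise to a double bond.

The varied group sits directly on C1, an atom of one of the breaking bonds. In the 4-acetylphenyl member it is a benzene ring attached through one ring carbon, with an acetyl group on the opposite ring carbon. In the cyclopentyl member it is a saturated five-membered carbon ring, also attached through one ring carbon.

Products: sulfur dioxide, made of S9, O7 and the second oxygen, and a diene with the chain C1, C8, C2, C5. The C1-C8 double bond is drawn trans, C5 is a methylene end, and the varied group stays on C1.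

A barrier means, for both members, the height above the reactant at its lowest located minimum; electronic energy and the gas phase apply to every barrier here; the geometries come from B3LYP-D3(BJ)/def2-SVP for both levels; a gap is called only where it is larger than 1.0 kcal/mol.

At B3LYP-D3(BJ)/def2-SVP the calculation gives 18.1 kcal/mol for the 4-acetylphenyl member and 20.3 kcal/mol for the cyclopentyl member; the gap is 2.2 kcal/mol, and the lower barrier is the 4-acetylphenyl member's.

For the 4-acetylphenyl member the barrier at B3LYP-D3(BJ)/def2-TZVP is 13.6 kcal/mol, for the cyclopentyl member it is 14.9 kcal/mol, a gap of 1.3 kcal/mol with the 4-acetylphenyl member as the lower.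

The 4-acetylphenyl member's barrier moves by -4.5 kcal/mol from B3LYP-D3(BJ)/def2-SVP to B3LYP-D3(BJ)/def2-TZVP, the cyclopentyl member's by -5.4 kcal/mol; taken as the cyclopentyl member's barrier less the 4-acetylphenyl member's, the gap is +2.2 kcal/mol at B3LYP-D3(BJ)/def2-SVP and +1.3 kcal/mol at B3LYP-D3(BJ)/def2-TZVP, a move of 0.9 kcal/mol.

Over 240 counted pairs, made of 221 reactions of this class, a gap moves by 0.3 kcal/mol in the median where a barrier moves by 4.4 kcal/mol (sizes alone), and by 1.0 kcal/mol or less in eight pairs of ten; 117 of the pairs have a gap that is called at B3LYP-D3(BJ)/def2-SVP: at B3LYP-D3(BJ)/def2-TZVP the order is kept in 105 of these, turned round in none and too close to call in 12; this pair is among those counted.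

Should a further pair of this class come up, take the gap at B3LYP-D3(BJ)/def2-SVP as the estimate of the gap at B3LYP-D3(BJ)/def2-TZVP, usually to within 1.0 kcal/mol; a barrier by itself moves by 4.4 kcal/mol in the median, at least twice as far as a gap (0.3 kcal/mol); none of these numbers says how accurate either level is.

Worked on this pair: a move of 0.9 kcal/mol, within the allowance of 1.0 kcal/mol; the order of the two holds, with the 4-acetylphenyl member the lower at B3LYP-D3(BJ)/def2-SVP as at B3LYP-D3(BJ)/def2-TZVP.

How often such an estimate holds was counted on some computed cases of the class; for further cases it may hold less often.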